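What can be read off the drawing before any energy is asked for? In `C[N-:6][N+:2]#[C:3]C(F)(F)F` the carbon C3 carries a trifluoromethyl group and the nitrogen N6 carries a methyl group, with N2 between them. In `CO[C:9](C)=[CH2:1]` the carbon C9 carries a methoxy group and a methyl group, while C1 is an unsubstituted methylene end. C3-C1 forms and N6-C9 forms in the same step, and the product `CO[C@@:9]1(C)[CH2:1][C:3](C(F)(F)F)=[N:2][N:6]1C` holds a ring of five atoms with C9 bonded to four non-hydrogen neighbours.

How high would one place the saddle point from this alone? The forecaster reasoned that the trifluoromethyl group makes C3 the electrophilic end of its molecule and that the methoxy group makes C1 the nucleophilic end of the alkene. It reasoned that this pairing should ease the approach. The forecaster thought the free dipole was poorly stabilised, and it expected some penalty from C9 becoming quaternary next to the methyl group on N6. For the reaction energy the forecaster argued that turning a charge-separated species and a double bond into two sigma bonds should release much energy.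

A barrier means nothing until its convention is fixed: the level is ωB97M-V/def2-TZVP//B3LYP-D3(BJ)/def2-SVP in the gas phase and the energies are given in electronic energy, unless something else is named; a barrier is counted from the separated molecules. With that settled, the calculation finds a 5.7 kcal/mol barrier in electronic energy above the separated molecules at ωB97M-V/def2-TZVP//B3LYP-D3(BJ)/def2-SVP in the gas phase. On this height, the blind forecast of 8.0 kcal/mol for the barrier in electronic energy above the separated molecules at ωB97M-V/def2-TZVP//B3LYP-D3(BJ)/def2-SVP in the gas phase was 2.3 kcal/mol too high. What of the overall energy change? The ring closure comes with a reaction energy of -74.5 kcal/mol in electronic energy between the separate, relaxed molecules of the two sides at ωB97M-V/def2-TZVP//B3LYP-D3(BJ)/def2-SVP in the gas phase. The blind forecast of -48.0 kcal/mol for the reaction energy in electronic energy between the separate, relaxed molecules of the two sides at ωB97M-V/def2-TZVP//B3LYP-D3(BJ)/def2-SVP in the gas phase was 26.5 kcal/mol too high.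

What happens to the same saddle point when the kind of energy is changed? Zero-point energy comes next: going from electronic energy to electronic energy with zero-point energy at B3LYP-D3(BJ)/def2-SVP in the gas phase moves the barrier, counted from the separated molecules, by 0.6 kcal/mol, which counts as about the same. For the thermal step, going from electronic energy to enthalpy at B3LYP-D3(BJ)/def2-SVP in the gas phase moves the barrier, counted from the separated molecules, by 0.4 kcal/mol, which counts as about the same. The free energy of activation is the free-energy difference between the saddle point and its reference state, with thermal and entropic terms included at a stated temperature and standard state. Here going from electronic energy to free energy (harmonic, 1 atm) at B3LYP-D3(BJ)/def2-SVP in the gas phase raises the barrier, counted from the separated molecules, by 14.2 kcal/mol. Which number results when the low modes are treated after Grimme? The answer is a 20.1 kcal/mol barrier in free energy (low modes after Grimme, 1 atm) above the separated molecules at ωB97M-V/def2-TZVP//B3LYP-D3(BJ)/def2-SVP in the gas phase. The standard state remains, and changing it leaves an 18.2 kcal/mol barrier in free energy (low modes after Grimme, 1 M) above the separated molecules at ωB97M-V/def2-TZVP//B3LYP-D3(BJ)/def2-SVP in the gas phase.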